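`Br[C:1]#[N+:4][O-:7].COC[C:9](C)=[CH2:6]`

Start with what sits on the reacting atoms. C1 carries a bromine and is triply bonded to N4, which in turn carries O7; N4 has the formal plus charge and O7 the formal minus charge. On the other partner, C9 carries a methyl group and a methoxymethyl group, while its double-bond neighbour C6 is a bare methylene end. The step as drawn is `Br[C:1]#[N+:4][O-:7].COC[C:9](C)=[CH2:6]>>COC[C@@:9]1(C)[C:1](Br)=[N:4][O:7][CH2:6]1`.

The step drawn here, read from left to right, is a 1,3-dipolar cycloaddition of a nitrile oxide to an alkene.

Two bonds form, C1-C9 and O7-C6, and the product has a five-membered ring made of C1, N4, O7, C6 and C9. C1 keeps its bromine, and C9 keeps its methyl and methoxymethyl groups.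

From these structures the forecaster expected the bromine on C1 to have a small effect on the barrier. It reasoned that bonding C1 to the substituted carbon C9 was the unusual direction and that this should raise the barrier. The forecaster thought the two groups on C9 would add some further cost and slow the approach. For the whole step the forecaster expected a release of energy, since two pi bonds would be traded for two new sigma bonds. It thought the new quaternary centre at C9 and the unusual direction would make that release a bit smaller.

How high is the climb? The level is ωB97M-V/def2-TZVP//B3LYP-D3(BJ)/def2-SVP in the gas phase, the energies are given in electronic energy and a barrier is counted from the separated molecules, unless something else is named. The calculation finds a barrier that comes to 12.1 kcal/mol above the separated molecules, in electronic energy at ωB97M-V/def2-TZVP//B3LYP-D3(BJ)/def2-SVP in the gas phase. The blind forecast of 15.0 kcal/mol for the barrier in electronic energy above the separated molecules at ωB97M-V/def2-TZVP//B3LYP-D3(BJ)/def2-SVP in the gas phase was 2.9 kcal/mol too high.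

That figure is bare electronic energy, and the same saddle point can be quoted in other kinds of energy. Zero-point energy comes in first, with a barrier that comes to 12.9 kcal/mol above the separated molecules, in electronic energy with zero-point energy at ωB97M-V/def2-TZVP//B3LYP-D3(BJ)/def2-SVP in the gas phase. Enthalpy brings a barrier that comes to 12.1 kcal/mol above the separated molecules, in enthalpy at ωB97M-V/def2-TZVP//B3LYP-D3(BJ)/def2-SVP in the gas phase. Free energy brings a barrier that comes to 25.5 kcal/mol above the separated molecules, in free energy (harmonic, 1 atm) at ωB97M-V/def2-TZVP//B3LYP-D3(BJ)/def2-SVP in the gas phase.

The treatment of low modes after Grimme gives each vibration an entropy between that of a harmonic oscillator and that of a free rotor, the softer the vibration the closer to the rotor, while zero-point energy and enthalpy stay harmonic. With that treatment the saddle point stands at a barrier that comes to 25.4 kcal/mol above the separated molecules, in free energy (low modes after Grimme, 1 atm) at ωB97M-V/def2-TZVP//B3LYP-D3(BJ)/def2-SVP in the gas phase. Switching the standard state on the harmonic count gives a barrier that comes to 23.6 kcal/mol above the separated molecules, in free energy (harmonic, 1 M) at ωB97M-V/def2-TZVP//B3LYP-D3(BJ)/def2-SVP in the gas phase. The same switch on the count with low modes gives a barrier that comes to 23.5 kcal/mol above the separated molecules, in free energy (low modes after Grimme, 1 M) at ωB97M-V/def2-TZVP//B3LYP-D3(BJ)/def2-SVP in the gas phase.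

Now the method, with every geometry left alone. Keeping the structures of the saddle point and of the minima on both sides as B3LYP-D3(BJ)/def2-SVP gave them, the barrier in electronic energy above the separated molecules in the gas phase is 6.6 kcal/mol at B3LYP-D3(BJ)/def2-SVP, 9.3 kcal/mol at B3LYP-D3(BJ)/def2-TZVP, 10.1 kcal/mol at M06-2X/6-31G(d), 11.6 kcal/mol at ωB97X-D/def2-SVP and 12.1 kcal/mol at ωB97M-V/def2-TZVP. Each method can also be set against the one that made the geometries. First, from B3LYP-D3(BJ)/def2-SVP to B3LYP-D3(BJ)/def2-TZVP//B3LYP-D3(BJ)/def2-SVP the barrier, counted from the separated molecules, rises by 2.7 kcal/mol; both barriers are in electronic energy in the gas phase. Next, from B3LYP-D3(BJ)/def2-SVP to M06-2X/6-31G(d)//B3LYP-D3(BJ)/def2-SVP the barrier, counted from the separated molecules, rises by 3.5 kcal/mol; both barriers are in electronic energy in the gas phase. Then, from B3LYP-D3(BJ)/def2-SVP to ωB97X-D/def2-SVP//B3LYP-D3(BJ)/def2-SVP the barrier, counted from the separated molecules, rises by 5.0 kcal/mol; both barriers are in electronic energy in the gas phase.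

That leaves where the step leads. The step ends with a reaction energy that comes to -50.5 kcal/mol between the minima at the two ends of the path, in electronic energy at ωB97M-V/def2-TZVP//B3LYP-D3(BJ)/def2-SVP in the gas phase. A second value is a reaction energy that comes to -41.2 kcal/mol between the minima at the two ends of the path, in electronic energy at B3LYP-D3(BJ)/def2-SVP in the gas phase. A third value is a reaction energy that comes to -58.2 kcal/mol between the separate, relaxed molecules of the two sides, in electronic energy at ωB97M-V/def2-TZVP//B3LYP-D3(BJ)/def2-SVP in the gas phase. On the overall energy of the step, the blind forecast of -45.0 kcal/mol for the reaction energy in electronic energy between the separate, relaxed molecules of the two sides at ωB97M-V/def2-TZVP//B3LYP-D3(BJ)/def2-SVP in the gas phase was 13.2 kcal/mol too high.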